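Next to the reacting ring atoms stands one open-chain carbon that bears a hydrogen, a methyl group and an ethyl ester group, as drawn in `CCOC(=O)[C@H](C)[c:1]1[n:9][s:8][c:5](=O)[o:6]1>>CCOC(=O)[C@H](C)[C:1]#[N+:9][S-:8].O=[C:5]=[O:6]`. As drawn, from left to right, this step is a loss of carbon dioxide from a 1,3,4-oxathiazol-2-one to a nitrile sulfide. The reactant holds a five-membered ring of two carbons and three heteroatoms. In that ring, C1 is double-bonded to N9 and singly bonded to O6, and its third partner is the open-chain carbon. N9 is joined to S8, S8 to C5, and C5 to O6. C5 also carries a carbonyl oxygen outside the ring, and S8 bears no substituent beyond its two ring neighbours. The product side has two molecules. One is the open-chain nitrile sulfide `CCOC(=O)[C@H](C)[C:1]#[N+:9][S-:8]`, and the other is carbon dioxide `O=[C:5]=[O:6]`, built from C5, O6 and the carbonyl oxygen. Two bonds break: C1-O6 and S8-C5. No new bond joins atoms that were apart in the reactant. C1-N9 rises to a triple bond, and C5-O6 rises to a double bond. In the nitrile sulfide, N9 bears a formal positive charge, and the terminal S8 bears a formal negative charge. The geometries come from B3LYP-D3(BJ)/def2-SVP and stay the same at both levels; all energies are electronic energies in the gas phase; each reaction energy is taken between the separate, relaxed molecules of the two sides. The reaction energy of this step is 18.9 kcal/mol at M06-2X/def2-TZVP, 23.5 kcal/mol at ωB97M-V/def2-TZVP, a shift of +4.6 kcal/mol. Over 261 counted steps of this class, the median shift is +4.7 kcal/mol, with eight of ten between +4.4 kcal/mol and +5.0 kcal/mol; among those counted, this step lies inside that span. For a further step of this class, the estimate of the reaction energy at ωB97M-V/def2-TZVP is the value at M06-2X/def2-TZVP plus 4.7 kcal/mol; 0.3 kcal/mol is the margin, as far as that span reaches from the median; that margin is on the change of level alone. Worked on this step, 18.9 kcal/mol plus 4.7 kcal/mol makes 23.6 kcal/mol; the calculation at ωB97M-V/def2-TZVP has 23.5 kcal/mol, 0.1 kcal/mol away, inside the margin.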